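`C[C:7]#[N+:5][CH2-:1].CS/[CH:4]=[CH:6]/C`

Which bonds are made and broken among C1, C4, C6 and C7 is read from the drawing: `C[C:7]#[N+:5][CH2-:1].CS/[CH:4]=[CH:6]/C>>CS[C@H:4]1[C:7](C)=[N:5][CH2:1][C@@H:6]1C`. The step drawn here, read from left to right, is a 1,3-dipolar cycloaddition of a nitrile ylide to an alkene. The nitrile ylide carries a formal negative charge on its methylene carbon C1 and a formal positive charge on N5, and a methyl group stands on C7, at the other end of the triple bond to N5. The alkene has a methylthio group on C4 and a methyl group on C6, each carbon also bearing one hydrogen, and the two groups are drawn trans across the double bond. C7-C4 and C1-C6 form as new bonds. C4-C6 drops to a single bond, and the triple bond at N5 becomes a double bond to C7. The product is a five-membered ring of C4, C7, N5, C1 and C6 with no formal charge, and C4 and C6 are drawn as stereocentres. The geometries are those optimised in the gas phase, and a solvent model enters by single-point energies on them; the level is B3LYP-D3(BJ)/def2-SVP throughout, and the kind of energy is electronic; the zero of every barrier is the separated molecules. This step has a barrier of 5.8 kcal/mol in the gas phase and one of 7.8 kcal/mol in a conductor-like polarizable continuum model of acetonitrile; the shift with the change of medium is +2.0 kcal/mol. In the class as counted, 166 steps, a median shift of +1.8 kcal/mol is found, and a span of +0.8 kcal/mol to +2.7 kcal/mol for eight of ten; this step, itself counted, lies within that span. If a further step of this class is in question, add 1.8 kcal/mol to the value in the gas phase, and the result estimates that step's barrier in the conductor-like model of acetonitrile; the margin that goes with the estimate is 1.0 kcal/mol (so far does the span reach from its median); the margin speaks of the shift alone and leaves open whether the continuum model is right; the margin of this class is larger than half of its median shift (1.0 kcal/mol against 1.8 kcal/mol): in eight of ten counted steps the barrier shifts the same way, by +0.8 kcal/mol at one end and +2.7 kcal/mol at the other. On the present step 5.8 kcal/mol plus 1.8 kcal/mol comes out at 7.6 kcal/mol, and the calculation in the conductor-like model of acetonitrile has 7.8 kcal/mol; the two lie 0.2 kcal/mol apart, inside the margin; with nothing added the gap would be 2.0 kcal/mol.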